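`Cl[c:2]1o[cH:7][cH:9][cH:1]1.C/[CH:8]=[CH:3]/C#N`

I start with the bonds. C2-C8 forms. C7-C3 forms. That joins `Cl[c:2]1[cH:1][cH:9][cH:7]o1` to `C/[CH:8]=[CH:3]/C#N` and gives `C[C@H:8]1[C@H:3](C#N)[C@@H:7]2[CH:9]=[CH:1][C@@:2]1(Cl)O2`. Inside the furan ring, C2-C1 drops to a single bond and C9-C7 drops to a single bond, while C1-C9 rises to a double bond. In the nitrile partner, C8-C3 drops to a single bond. The chlorine stays on C2, the methyl group on C8, the cyano group on C3. At the transition state the reacting atoms form a ring of six atoms, and its shape is endo.

Now my questions. How high is the barrier? Which kind of energy do I mean by that word? From which starting point do I count?

I fix a convention before any energy: barriers are counted from the separated molecules; unless something else is named they are given in electronic energy, in the gas phase, at ωB97M-V/def2-TZVP//B3LYP-D3(BJ)/def2-SVP. For this saddle point the calculation finds a barrier in electronic energy above the separated molecules at ωB97M-V/def2-TZVP//B3LYP-D3(BJ)/def2-SVP in the gas phase that comes to 21.4 kcal/mol.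

Next I change the kind of energy, one move at a time. Zero-point energy comes in, and going from electronic energy to electronic energy with zero-point energy at B3LYP-D3(BJ)/def2-SVP in the gas phase raises the barrier, counted from the separated molecules, by 1.4 kcal/mol. Then enthalpy. The enthalpy of activation is the difference in heat content between the transition state and the chosen starting point, thermal corrections included. Here going from electronic energy to enthalpy at B3LYP-D3(BJ)/def2-SVP in the gas phase moves the barrier, counted from the separated molecules, by 0.5 kcal/mol, which counts as about the same. I commit to that and move on to free energy, where going from electronic energy to free energy (harmonic, 1 atm) at B3LYP-D3(BJ)/def2-SVP in the gas phase raises the barrier, counted from the separated molecules, by 14.8 kcal/mol. What does another treatment of the low modes give? With it I get a barrier in free energy (low modes after Grimme, 1 atm) above the separated molecules at ωB97M-V/def2-TZVP//B3LYP-D3(BJ)/def2-SVP in the gas phase that comes to 36.5 kcal/mol. What of the standard state? After that change the same saddle point has a barrier in free energy (low modes after Grimme, 1 M) above the separated molecules at ωB97M-V/def2-TZVP//B3LYP-D3(BJ)/def2-SVP in the gas phase that comes to 34.6 kcal/mol.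

Now the starting point of the count. I move it and keep the saddle point as it is. The computed climb is then a barrier in electronic energy above the complex of the two partners at ωB97M-V/def2-TZVP//B3LYP-D3(BJ)/def2-SVP in the gas phase that comes to 26.9 kcal/mol. How far apart do the two zeros lie at the level of the geometry? In the calculation, counted from the complex of the two partners the barrier in electronic energy at B3LYP-D3(BJ)/def2-SVP in the gas phase is 7.5 kcal/mol higher than counted from the separated molecules. One caution: in a basis of this size each partner borrows the other's basis functions once the two are close, which lowers the complex and the transition state by a few kcal/mol against the separated molecules (basis-set superposition).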